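Look at what sits on the reacting atoms in `COC[C:2]#[N+:4][N-:7][C:3](OC)=[CH2:9]>>COC[C:2]1=[N:4][N:7]=[C:3](OC)[CH2:9]1`. C2 carries a methoxymethyl group and has a triple bond to N4. C3 carries a methoxy group and has a double bond to C9, a methylene end with two hydrogens. Between them runs a chain through two nitrogens: N4 bears the formal positive charge and N7 the formal negative charge.

Now read across the arrow. C2-C9 forms, and that is the one new bond you have to make. N7-C3 rises to a double bond. C3-C9 drops to a single bond. C2-N4 is drawn triple on the left and double on the right. What do you get? The product is a five-membered ring of three carbons and two nitrogens, and neither nitrogen carries a formal charge any more. The methoxymethyl and methoxy groups stay on the carbons that held them.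

The step drawn here, read from left to right, is a 1,5-electrocyclisation of an N-vinyl nitrile imine.

So what is open? How high is the barrier to this step? Does the answer depend on the level you ask it at? Does it depend on the medium around the molecule? And where does the step end?

What follows is electronic energy at ωB97M-V/def2-TZVP on geometries from B3LYP-D3(BJ)/def2-SVP in the gas phase, with each barrier counted from the reactant at its lowest located minimum, wherever nothing else is named. For this saddle point the calculation finds a 12.8 kcal/mol barrier in electronic energy above the reactant at its lowest located minimum at ωB97M-V/def2-TZVP//B3LYP-D3(BJ)/def2-SVP in the gas phase.

What happens when you change the level alone? Level after level on the same structures (the saddle point and the minima on both sides, from B3LYP-D3(BJ)/def2-SVP), the barrier in electronic energy above the reactant at its lowest located minimum in the gas phase reads 15.5 kcal/mol at B3LYP-D3(BJ)/def2-SVP, 15.0 kcal/mol at B3LYP/6-31G(d), 14.9 kcal/mol at ωB97X-D/def2-TZVP and 12.8 kcal/mol at ωB97M-V/def2-TZVP. How far does each change carry you from the level of the geometry itself? Take one comparison: going from B3LYP-D3(BJ)/def2-SVP to B3LYP/6-31G(d)//B3LYP-D3(BJ)/def2-SVP, in electronic energy in the gas phase, moves the barrier, counted from the reactant at its lowest located minimum, by 0.5 kcal/mol: the two values count as about the same. Take another: going from B3LYP-D3(BJ)/def2-SVP to ωB97X-D/def2-TZVP//B3LYP-D3(BJ)/def2-SVP, in electronic energy in the gas phase, moves the barrier, counted from the reactant at its lowest located minimum, by 0.6 kcal/mol: the two values count as about the same.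

Last, what does a surrounding continuum do to the barrier? The barrier, counted from the reactant at its lowest located minimum, moves by 0.1 kcal/mol on the way from the gas phase into a conductor-like polarizable continuum model of acetonitrile, at B3LYP-D3(BJ)/def2-SVP, in electronic energy: the two values count as about the same. Next, the barrier, counted from the reactant at its lowest located minimum, moves by 0.0 kcal/mol on the way from the gas phase into the SMD (solvation model based on density) continuum model of acetonitrile, at B3LYP-D3(BJ)/def2-SVP, in electronic energy: the two values count as about the same. Then the barrier, counted from the reactant at its lowest located minimum, moves by 0.0 kcal/mol on the way from the gas phase into a conductor-like polarizable continuum model of toluene, at B3LYP-D3(BJ)/def2-SVP, in electronic energy: the two values count as about the same. Finally, the barrier, counted from the reactant at its lowest located minimum, moves by 0.0 kcal/mol on the way from the gas phase into the SMD (solvation model based on density) continuum model of toluene, at B3LYP-D3(BJ)/def2-SVP, in electronic energy: the two values count as about the same.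

Where does the step lead? The step has a reaction energy of -56.6 kcal/mol in electronic energy between the minima at the two ends of the path at ωB97M-V/def2-TZVP//B3LYP-D3(BJ)/def2-SVP in the gas phase. The path shows a reaction energy of -45.5 kcal/mol in electronic energy between the minima at the two ends of the path at B3LYP-D3(BJ)/def2-SVP in the gas phase.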